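The bonds to be made and broken are read off the labels of `CC(C)(C)[CH2:5][CH2:7][O:2][C:9](C(F)(F)F)=[O:6]>>CC(C)(C)[CH:5]=[CH2:7].FC(F)(F)[C:9](=[O:2])[OH:6]`: H5-O6 forms, H5-C5 breaks and C7-O2 breaks. The step drawn here, read from left to right, is an ester pyrolysis (syn elimination of an acid from a carboxylic or carbonic ester). The reactant `CC(C)(C)[CH2:5][CH2:7][O:2][C:9](C(F)(F)F)=[O:6]` is a trifluoroacetate ester, and the alkyl part on its single-bonded oxygen is a chain of two methylene carbons capped by a tert-butyl group. C7 is the methylene carbon bonded to the ester oxygen O2 and to C5; it also carries two hydrogens. C5 is the neighbouring methylene carbon; it carries H5, a second hydrogen and the tert-butyl group, whose quaternary carbon is bonded to three methyl groups. O2 bridges C7 and the acyl carbon C9. C9 carries O6, drawn as a carbonyl oxygen with a double bond, and a trifluoromethyl group. Neither the tert-butyl group nor the trifluoromethyl group has a bond among those that change, and both pass unaltered into the products. As drawn, H5, C5, C7, O2, C9 and O6 lie along one unbranched chain of bonds, each atom bonded to the next, and the two ends of that chain, H5 and O6, are unbonded in the reactant. At the saddle point these reacting atoms form a ring of six atoms. The products are two separate molecules. In the alkene `[CH2:7]=[CH:5]C(C)(C)C`, C5-C7 rises to a double bond; C5 bears the tert-butyl group and one hydrogen, and C7 bears two hydrogens. In trifluoroacetic acid `[O:2]=[C:9]([OH:6])C(F)(F)F`, O2-C9 rises to a double bond, C9-O6 drops to a single bond, and O6 bears the former H5. Both barriers are electronic energies in the gas phase, counted from the reactant at its lowest located minimum, on geometries from B3LYP-D3(BJ)/def2-SVP. This step's barrier is 46.7 kcal/mol at B3LYP-D3(BJ)/def2-SVP and 43.9 kcal/mol at B3LYP-D3(BJ)/def2-TZVP: it moves by -2.8 kcal/mol. The class's own record, 95 steps computed alike: a median move of -1.0 kcal/mol, eight of ten from -1.9 kcal/mol to 0.0 kcal/mol: this step lies under the lower end of that span. In eight of ten or more of these steps the class's median, added to the barrier at B3LYP-D3(BJ)/def2-SVP, gave the barrier at B3LYP-D3(BJ)/def2-TZVP to within 1.0 kcal/mol: on a next step of the class computed alike allow for that much. For this step the sum is 45.7 kcal/mol and the barrier at B3LYP-D3(BJ)/def2-TZVP 43.9 kcal/mol: 1.8 kcal/mol apart, outside the allowance; taken as it is, the barrier at B3LYP-D3(BJ)/def2-SVP misses that at B3LYP-D3(BJ)/def2-TZVP by 2.8 kcal/mol; this step is one of the 95 steps counted.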